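How high is the barrier when the substrate meets the allyl bromide in `c1c(N(C)C)c2c(c[n:9]1)O[C@H](CN(C)C2=O)CCN(C)C.[Br:2][CH2:3]C=C>>O=C1c2c(c[n+:9](cc2N(C)C)[CH2:3]C=C)O[C@H](CN1C)CCN(C)C.[Br-:2]`, and how long are the two changing bonds at the saddle point?

The forecaster's first thought on seeing these structures was that two neutral partners would become an ion pair. The forecaster reasoned that nothing around the partners would stabilise the developing charges. It argued that the transition state would have to pay for the charge separation through the attraction between the ring and the departing bromide. It concluded that the transition state would be late, with C3-Br2 strongly stretched and N9-C3 fairly developed. Several features were then expected to lower the barrier. The forecaster reasoned that the vinyl group would stabilise the nearly planar carbon at the transition state. It argued that the dimethylamino group and the ring ether oxygen would donate density and help carry the positive charge. The ring carbonyl was thought to withdraw some density, and the forecaster judged that twisting would limit this. The forecaster assumed that N9 would be easy to reach with only ring hydrogens beside it. From all this the forecaster inferred one free-energy barrier and one length for each changing bond.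

Now let us leave the forecast and read the drawn structures together. In the allyl bromide, C3 carries Br2 and a vinyl group. In the substrate, N9 is a ring nitrogen with no substituent of its own. In the product, N9 bears the allyl group and a formal positive charge, and Br2 stands alone as bromide. So N9-C3 forms and C3-Br2 breaks. The drawing shows a displacement of halide from an alkyl halide by the ring nitrogen of a pyridine-type ring.

The energies and geometries were produced by OrbMol v2 (a neural network potential). Gas-phase free energy (low modes treated after Grimme, 1 atm and 298 K) is meant, measured from the complex of both partners, if nothing else is said.

You asked about the height. For this step the calculation arrives at a barrier of 29.5 kcal/mol. The blind forecast of 21.0 kcal/mol for the barrier turned out 8.5 kcal/mol too low. The path began from one initial conformer.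

Your other question concerns the two bonds, and one convention helps here. GFN2-xTB yielded the Wiberg bond orders and the charges. Look at the two partners at the transition state: the substrate has given up charge at the saddle point, and the allyl bromide has taken up charge at the saddle point. How far have the two bonds changed there? The saddle point carries a bond order of 0.37 for N9-C3 at the saddle point and a bond order of 0.43 for C3-Br2.

Now the lengths, beginning with the new bond. The product has N9-C3 measuring 1.49 Å at the path's product end, and the optimised transition state has an N9-C3 length of 1.95 Å in the transition structure. The guess of 2.04 Å for N9-C3 proved 0.09 Å too long. For the bond that breaks, the reactant has C3-Br2 measuring 1.96 Å at the path's start, and the saddle point has C3-Br2 measuring 2.57 Å in the transition state. The forecast of 2.48 Å for C3-Br2 ended up 0.09 Å too short. The potential was trained to match ωB97M-V/def2-TZVPD.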